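Which bonds change in the step `FC(F)(F)[C:8](=[O:5])[O:7][CH2:3][CH:1]1CCCC1>>FC(F)(F)[C:8]([OH:5])=[O:7].C1CC[C:1](=[CH2:3])C1`, what stands on each side, and what margin belongs on a further step of its class?

H1-O5 has to be made, and H1-C1 and C3-O7 have to be broken. The step drawn here, read from left to right, is an ester pyrolysis (syn elimination of an acid from a carboxylic or carbonic ester). The left side is one molecule, the ester `[O:5]=[C:8]([O:7][CH2:3][CH:1]1CCCC1)C(F)(F)F`, cyclopentylmethyl trifluoroacetate. Its acid part centres on the carbon C8, which carries the trifluoromethyl group, the carbonyl oxygen O5 and the ester oxygen O7. O7 is bonded to the methylene carbon C3, and C3 to C1, a carbon of the five-membered ring. C1 bears the hydrogen H1 beside C3 and its two ring neighbours. The right side is two molecules: trifluoroacetic acid `[O:7]=[C:8]([OH:5])C(F)(F)F` and methylenecyclopentane `[CH2:3]=[C:1]1CCCC1`. H1 passes from C1 to O5, the hydroxyl oxygen of the acid. C8-O5 drops to a single bond, and O7-C8 rises to a double bond, with O7 as the carbonyl oxygen of the acid. C1-C3 rises to a double bond, with C3 as the methylene end of the alkene. At the transition state, H1, O5, C8, O7, C3 and C1 form a ring of six atoms.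

A reaction energy is the difference between the separate, relaxed molecules of the two sides; only the level of the energy changes: the geometries are those of B3LYP-D3(BJ)/def2-SVP; electronic energies in the gas phase are used throughout. This step's reaction energy reads 15.0 kcal/mol at B3LYP/def2-SVP and 19.5 kcal/mol at B3LYP-D3(BJ)/def2-SVP; the shift is +4.5 kcal/mol. Among the 220 steps counted for this class, the median shift is +4.8 kcal/mol, with eight of ten between +3.9 kcal/mol and +6.5 kcal/mol; among those counted, this step lies inside that span. For a further step in this class, add 4.8 kcal/mol to the value at B3LYP/def2-SVP, and the result estimates its reaction energy at B3LYP-D3(BJ)/def2-SVP, give or take 1.7 kcal/mol, as far as that span reaches from the median; it is the shift's spread that the margin measures: how near either level comes to the true value is another matter. Applied to this step, the rule turns 15.0 kcal/mol into 19.8 kcal/mol (plus 4.8 kcal/mol), against 19.5 kcal/mol at B3LYP-D3(BJ)/def2-SVP, 0.3 kcal/mol away, inside the margin.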